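`C[Si](C)(C)OC[C@:2]1([Cl:4])[N:6]=[N:3]1`

Start with the groups around C2 in `C[Si](C)(C)OC[C@:2]1([Cl:4])[N:6]=[N:3]1>>C[Si](C)(C)OC[C:2][Cl:4].[N:6]#[N:3]`. What sits on that carbon? You find Cl4 on it, and a methylene carbon that carries an oxygen, and that oxygen carries a trimethylsilyl group. As drawn, from left to right, this step is a loss of dinitrogen from a diazirine to a carbene.

Now take each side in turn. The reactant, `C[Si](C)(C)OC[C:2]1([Cl:4])[N:6]=[N:3]1`, holds a three-membered ring. Which atoms make it up? C2, N3 and N6, with N3 and N6 joined by a double bond. C2 has four neighbours: the two nitrogens, Cl4 and the methylene carbon. And the product side? It holds two separate molecules. One is the carbene `C[Si](C)(C)OC[C:2][Cl:4]`, in which C2 has two neighbours, Cl4 and the methylene carbon. The other is dinitrogen, `[N:6]#[N:3]`, made of N3 and N6.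

What is new on the product side? No pair of atoms is bonded there that was not bonded in the reactant. N6-N3 is drawn double in the ring and triple in dinitrogen. And what is gone? C2-N6 breaks, and C2-N3 breaks. N3 and N6 then have each other as sole partner.

The comparison is of electronic energies in the gas phase; a reaction energy is the difference between the separate, relaxed molecules of the two sides; both levels are run on one set of geometries, from B3LYP-D3(BJ)/def2-SVP. At B3LYP/def2-SVP this step's reaction energy is 8.5 kcal/mol; at B3LYP-D3(BJ)/def2-SVP it is 12.3 kcal/mol; that is a shift of +3.8 kcal/mol. Within the class, over 107 counted steps, the shift has its median at +3.3 kcal/mol; +2.5 kcal/mol to +4.5 kcal/mol holds eight of ten; this step is among those counted and lies inside that span. On a further step of the class, add 3.3 kcal/mol to its reaction energy at B3LYP/def2-SVP to estimate the one at B3LYP-D3(BJ)/def2-SVP, with a margin of 1.2 kcal/mol, as far as that span reaches from the median; what the margin covers is the shift's spread among the counted steps, not the error of either level. On this step: 8.5 kcal/mol plus 3.3 kcal/mol gives 11.8 kcal/mol; the calculation at B3LYP-D3(BJ)/def2-SVP has 12.3 kcal/mol, a gap of 0.5 kcal/mol, inside the margin. B3LYP-D3(BJ)/def2-SVP puts this step's reaction energy too high: on the same geometries ωB97M-V/def2-TZVP gives +6.5 kcal/mol.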